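Groups on the reacting atoms, read off `N#Cc1ccc(/[N:1]=[CH:6]/[CH:9]=[N+:2]=[N-:7])cc1>>N#Cc1ccc(-[n:1]2[cH:6][cH:9][n:2][n:7]2)cc1`: N1 carries a benzene ring with a cyano group para to it, C6 and C9 carry one hydrogen each, and N2 and N7 carry no substituent at all. The step drawn here, read from left to right, is a ring closure of an alpha-diazoimine to a 1,2,3-triazole. Reactant and product are isomers, with the same atoms on both sides. The reactant is an open chain of five atoms hanging off the benzene ring, running N1, C6, C9, N2, N7. N1 is double-bonded to C6, C6 is single-bonded to C9, and C9 is double-bonded to N2, which is double-bonded in turn to the terminal N7. The formal charges sit at the diazo end: plus on N2, minus on N7. N1 and N7 are the two ends of the chain, with no bond between them in the reactant. One bond forms, N1-N7, and it closes the chain into a five-membered ring. N1-C6 and C9-N2 drop to single bonds, and C6-C9 rises to a double bond. The product is a neutral ring with formal charges on none of its atoms. N1 now bears the benzene ring and ring bonds to C6 and N7, and N7 now has N1 and N2 as its two neighbours. The two barriers are taken from the minimum at the reactant end of the path; one level serves throughout, B3LYP-D3(BJ)/def2-SVP, for geometries and harmonic frequencies too; free energies are for an ideal gas at 1 atm, 298.15 K; in this class one molecule passes through the saddle point. Three terms lead from the electronic barrier to the free energy of activation: zero-point energy, thermal enthalpy, and minus the temperature times the entropy, each as a change. A correction of +0.7 kcal/mol leads from this step's barrier of 7.7 kcal/mol in electronic energy to 8.4 kcal/mol in free energy. The entropy term alone comes to +1.4 kcal/mol: a single molecule keeps its translation and nearly all its rotation on the way to the saddle point. The class is counted over 38 steps: their median correction is +0.8 kcal/mol, and four in five of them fall between +0.2 kcal/mol and +1.1 kcal/mol; the step told here lies inside that range. On a further step of the class add 0.8 kcal/mol to the electronic barrier and keep a margin of 0.6 kcal/mol: that held in at least four of five counted steps. For this step the sum is 8.5 kcal/mol, the computed barrier 8.4 kcal/mol: a gap of 0.1 kcal/mol, inside the margin.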